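Let us put on the board what the forecaster could see, and what not. It had the two drawn structures, the list of bonds that change, the method and the medium, and the word boat for the arrangement asked about. It had no energy, no length and no bond order from the calculation.

The starting ether is `C=CCOc1ccccc1OC`, and with labels on the reacting atoms it reads `COc1c[cH:2][cH:5][cH:11][c:3]1[O:4][CH2:8][CH:1]=[CH2:7]`. O4 sits on ring carbon C3 and carries the allyl chain that runs through C8 and C1 to C7. On the other ring carbon next to C3 there is a methoxy group; C11 bears only a hydrogen. The product is `[CH2:8]=[CH:1][CH2:7][C@@H:11]1[CH:5]=[CH:2]C=C(OC)[C:3]1=[O:4]`. We read the changes off the drawings. C11-C7 forms. O4-C8 breaks. C3-O4 rises to a double bond, C8-C1 rises to a double bond, and C1-C7 drops to a single bond. The allyl chain therefore ends up attached through its other end, and C11 becomes a stereocentre with four different neighbours. At the saddle point six of the labelled atoms make up a ring, in the boat shape.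

Now the forecast. The forecaster reasoned that the allyl group would move from oxygen to carbon in one cyclic event. It expected a high cost, since the benzene ring should give up its special stabilisation on the way to the dienone. The forecaster thought the boat would suffer from eclipsing and from poorer overlap between the termini, and that this should add to the cost. The forecaster judged that the methoxy group could change the picture only slightly, and that the unsubstituted vinyl end would offer no help. For the geometry, it expected the old carbon-oxygen bond to be stretched while the new carbon-carbon bond would still be long. The forecaster pictured a saddle point about midway between ether and dienone, so its guess for the position would be central.

We turn to the calculation, and we start with geometry. The bond to be made comes up for inspection, and in the optimised saddle point we find a C11-C7 distance of 2.31 Å at the transition state. On this contact, the forecast of 2.25 Å for C11-C7 is 0.06 Å shorter than the calculated value and counts as a hit. For scale, the finished bond shows a C11-C7 distance of 1.56 Å at the product end of the path.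

Then the bond to be given up. The ether starts with an O4-C8 distance of 1.43 Å at the reactant end of the path. The computed saddle point has an O4-C8 distance of 2.22 Å at the transition state. The forecast of 1.95 Å for O4-C8 is 0.27 Å shorter than the calculated value.

How far along is each of the two bonds? We need a convention before we answer: charges are IAO charges and bond orders are Wiberg bond orders in the IAO basis. With that settled, the new bond carries a C11-C7 bond order of 0.31 at the transition state, and the old one keeps an O4-C8 bond order of 0.25. Expressed as progress, C11-C7 stands at 33% of its change in bond order, while O4-C8 stands at 74% of its change in bond order. We can add that on average the two forming and breaking bonds stand at 53% of their change in bond order. Regarding the place of the saddle point on the path, the blind forecast that the transition state would be central holds: the saddle point is central.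

The rest of the six-atom ring can be read in the same units. The allyl chain shows a C8-C1 bond order of 1.53 at the transition state and a C1-C7 bond order of 1.44. On the ring side we find a C3-O4 bond order of 1.46 and a C11-C3 bond order of 1.18.

What remains is the height of the climb. Our bookkeeping for energies is this: barriers are counted from the reactant at its lowest located minimum; unless something else is named they are given in enthalpy, in the gas phase, at B3LYP-D3(BJ)/def2-SVP. The two ends of the reaction are separated by an 8.4 kcal/mol reaction energy in enthalpy between the separate, relaxed molecules of the two sides at B3LYP-D3(BJ)/def2-SVP in the gas phase. For the boat saddle point the calculation finds a 34.1 kcal/mol barrier in enthalpy above the reactant at its lowest located minimum at B3LYP-D3(BJ)/def2-SVP in the gas phase. And for that height, the blind forecast of 36.0 kcal/mol for the barrier in enthalpy above the reactant at its lowest located minimum at B3LYP-D3(BJ)/def2-SVP in the gas phase lies 1.9 kcal/mol over the calculated value and counts as a hit. On the same geometries the more reliable ωB97M-V/def2-TZVP puts this step's barrier 8.8 kcal/mol higher than B3LYP-D3(BJ)/def2-SVP does.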